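Here is the step as drawn: `COC(=O)[C:2]1=[CH:4][C@H:8]2[C:10](=O)[O:9][C@@H:3]1[CH:6]=[C:5]2C(C)=O>>COC(=O)[c:2]1[cH:4][cH:8][c:5](C(C)=O)[cH:6][cH:3]1.O=[C:10]=[O:9]`. The forecaster's first thought was that the bridge would leave as carbon dioxide and that the ring left behind would be a benzene. The step drawn here, read from left to right, is a retro-Diels-Alder loss of carbon dioxide from the bicyclic adduct of a 2-pyrone and an alkyne.

The drawing itself gives the layout. The six-membered carbon ring runs C2, C4, C8, C5, C6, C3, and C4-C2 and C5-C6 are drawn double. C3 and C8 are the bridgeheads, linked by a two-atom bridge of O9 and C10, and C10 carries a carbonyl oxygen. The ester group stands on C2, next to C3. The acetyl group stands on C5, next to C8. Two bonds break: C3-O9 and C8-C10.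

The forecaster reasoned that forming both a benzene ring and carbon dioxide would release a great deal of energy. It concluded that the transition state should be early. The forecaster expected the ester and acetyl groups to help, since each should stabilise the character developing at the bridgeheads as the bonds stretch. Each group would also end up conjugated with the new ring. The forecaster therefore guessed a barrier somewhat under that of the parent compound without these groups. The forecaster judged C3-O9 to be the weaker and more polar bond of the two. It expected C8-C10 to be the longer one at the saddle point, because a carbon-carbon bond should have to stretch further from its longer normal length to reach the same degree of breaking.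

Then the calculation. Energies are given in enthalpy at ωB97M-V/def2-TZVP//B3LYP-D3(BJ)/def2-SVP in the gas phase, unless something else is named, and a barrier is counted from the minimum at the reactant end of the path. Start with the two ends of the path: the whole step comes to a -48.9 kcal/mol reaction energy in enthalpy between the minima at the two ends of the path at ωB97M-V/def2-TZVP//B3LYP-D3(BJ)/def2-SVP in the gas phase. Between those ends, the calculation has the molecule facing a barrier of 16.7 kcal/mol in enthalpy above the minimum at the reactant end of the path at ωB97M-V/def2-TZVP//B3LYP-D3(BJ)/def2-SVP in the gas phase. The blind forecast of 26.0 kcal/mol for the barrier in enthalpy above the minimum at the reactant end of the path at ωB97M-V/def2-TZVP//B3LYP-D3(BJ)/def2-SVP in the gas phase lies 9.3 kcal/mol over the calculated value. The path runs in one stage.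

Next, the bonds that have to go. On the carbon side of the bridge, the optimised structures have C8-C10 measuring 1.55 Å at the reactant end of the path and C8-C10 measuring 1.75 Å at the transition state. The forecast of 2.25 Å for C8-C10 is 0.50 Å longer than the calculated value. The oxygen side of the bridge shows C3-O9 measuring 1.47 Å at the reactant end of the path and C3-O9 measuring 1.91 Å at the transition state. The forecast of 2.05 Å for C3-O9 is 0.14 Å longer than the calculated value and counts as a hit. The guess that C8-C10 would be the longer of the two bonds at the saddle point does not hold: C3-O9 is the longer.

A second gauge comes from the electrons: bond orders are Wiberg bond orders in the IAO basis and charges are IAO charges, at B3LYP-D3(BJ)/def2-SVP. The bond order of C8-C10 at the transition state, 0.64, is larger than that of C3-O9, 0.46. The bridge itself carries O9-C10 with a bond order of 1.41 at the transition state. Around the ring, the two bonds drawn double stand at C4-C2 with a bond order of 1.62 and C5-C6 with a bond order of 1.65. The ring bonds at one bridgehead have C8-C4 with a bond order of 1.13 and C8-C5 with a bond order of 1.07. Those at the other bridgehead have C2-C3 with a bond order of 1.14 and C3-C6 with a bond order of 1.16.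

How far along is the step at its saddle point? C8-C10 has covered 29% of the way to its product bond order, and C3-O9 has covered 48% of the way to its product bond order. At the transition state, C8-C10 is less advanced than C3-O9. The two breaking bonds have made 38% of their change in bond order on average at the transition state. The blind forecast that the transition state would be early holds: the saddle point is early.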